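How high is the barrier for this nickel step? The answer begins with the drawing: `[Ni:3]([CH2:6][CH2:4]c1oc(c(CCCC)cc1)=O)(<-[P:5](C1CCCCC1)(C1CCCCC1)C1CCCCC1)[Cl:2]>>[NiH:3]<-1([Cl:2])(<-[P:5](C2CCCCC2)(C2CCCCC2)C2CCCCC2)<-[CH2:6]=[CH:4]1c1ccc(c(o1)=O)CCCC`. Ni3 carries a chain through C6 to C4, and C4 bears a pyranone ring. That ring holds an oxygen, a carbonyl group beside the oxygen, and a butyl group on the carbon next to the carbonyl. What happens here is the loss of a beta hydrogen from a nickel alkyl to the metal. At the start Ni3 holds tricyclohexylphosphine and chloride. A neural network potential named OrbMol v2 supplied both energies and geometries. At the start H4 and C4 are held by Ni3 in an agostic contact, which the drawing omits. As the drawing has it, Ni3-H4 forms, and C4-H4 breaks; C4 joins Ni3 as part of the bound alkene. At the start C6 stands across Ni3 from P5, at the end the former H4 from Cl2, and no rearranged form was computed.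

The forecaster was given the drawing, the kind of step, the method and a note on the starting form, but no number. The forecaster read the start as a neutral nickel(II) species whose open site was already filled by a strongly agostic C4-H4 bond, so much of the cost of bringing H4 to the metal seemed paid. It pictured only a short slide of H4 onto Ni3 as C4 and C6 became a side-on alkene, and it took the barrier to be small. It judged that the strongly donating phosphine left the alkyl carbon C6 weakened and reactive, while chloride kept the metal electron-rich enough to push into the carbon-hydrogen antibonding orbital and tolerated the growing hydride. It reckoned that the electron-poor pyranone ring, conjugated with the new double bond and accepting back-donation from nickel, would offset most of the cost of the broken bonds. Against that, it recalled that a hydride and alkene on nickel usually lie slightly above an agostic alkyl, and it committed to a step slightly uphill. It placed the saddle point late, with Ni3-H4 already near a true hydride length.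

The calculation opens with the geometry around the moving hydrogen. C4-H4 is 1.23 Å in the starting form. In the starting form Ni3-C4 is 2.12 Å. In the starting form Ni3-H4 is 1.60 Å, at the top of the barrier 1.45 Å, in the final form 1.44 Å. On Ni3-H4 at the saddle the forecaster named 1.47 Å, which is 0.02 Å too long. No length is given for C4-H4 in the transition state, where the method is less sure. The remaining bonds travel along with it. Ni3-C6 is 1.89 Å in the starting form and 2.02 Å at the top of the barrier. C6-C4 runs from 1.47 Å in the starting form to 1.39 Å at the top of the barrier and to 1.35 Å in the final form. Ni3-P5 is 2.28 Å in the starting form, 2.19 Å at the top of the barrier and 2.13 Å in the final form. Ni3-Cl2 goes from 2.17 Å in the starting form to 2.21 Å at the top of the barrier and to 2.23 Å in the final form.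

The energies come next. OrbMol v2 was fitted to ωB97M-V/def2-TZVPD, and a small network trained at that level on like steps corrected the electronic energies. The complex was taken as a singlet throughout. Gas-phase electronic energy is meant, measured from the starting minimum. The answer to the opening question is a barrier of 3.3 kcal/mol. The barrier is that of one starting conformer. On the barrier the forecaster said 6.0 kcal/mol, which is 2.7 kcal/mol too high. Counted from the start, the final form is 1.0 kcal/mol lower. The guess of 2.5 kcal/mol for end minus start was 3.5 kcal/mol too high. Zero-point energy is not part of the electronic energies, while a hydrogen moves in this step. The earlier and later steps of the cycle were not computed.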